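The bonds to be made and broken are named by the atom labels of `FC(F)[C:1]1=[CH:3][CH2:6]C[CH2:7]1>>FC(F)[C:1]1=[CH:7]C[CH:6]=[CH:3]1.[H][H]`. As drawn, from left to right, this step is a loss of dihydrogen from a five-membered ring (a 1,4-elimination across the ring). The reactant is a cyclopentene that carries a difluoromethyl group on C1, and C1 is one end of the ring double bond C3-C1. C3, the other end of that double bond, bears one hydrogen. Going round the five-membered ring from C3, the atoms are C6, an unlabelled methylene carbon, C7, and then C1 again. C6 is a methylene carbon joined to C3, and H6 is one of its two hydrogens. C7 is a methylene carbon joined to C1, and H7 is one of its two hydrogens. Read along the chain C7, C1, C3, C6, the two carbons that lose hydrogen are the ends of a four-carbon stretch with the double bond in its middle, and the unlabelled carbon links those two ends. H6-C6 breaks and C7-H7 breaks. H6-H7 forms, between hydrogens that come from two different ring carbons. C6-C3 rises to a double bond. C1-C7 rises to a double bond. C3-C1 drops to a single bond. The unlabelled methylene carbon has no bond on this list, and the difluoromethyl group stays on C1. The ring product is a cyclopentadiene with its two new double bonds joined through C1 and C3, C7 and C6 now bear one hydrogen each, and H6 and H7 leave as dihydrogen. On geometries from B3LYP-D3(BJ)/def2-SVP throughout: electronic energies in the gas phase, with barriers from the reactant at its lowest located minimum. Between B3LYP-D3(BJ)/def2-SVP and ωB97M-V/def2-TZVP this step's barrier moves by +3.6 kcal/mol: from 62.4 kcal/mol to 66.0 kcal/mol. Over 149 steps of the class, computed alike, that change has a median of +2.8 kcal/mol; its middle eight tenths run from +2.2 kcal/mol to +3.6 kcal/mol: this step lies at the upper edge of that span. What to allow for on a next step of this class computed alike: 0.8 kcal/mol around the barrier at B3LYP-D3(BJ)/def2-SVP with the class's median added, as in eight of ten or more of these steps. For this step too the sum came within the allowance: 65.2 kcal/mol, 0.8 kcal/mol from its barrier at ωB97M-V/def2-TZVP.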